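What happens to the bonds in `CC#C[C:4](=O)[C:5]#[N:6]>>CC#C[C:4](=O)[N+:6]#[C-:5]`, and how high is the barrier of this step?

C4-N6 has to form and C4-C5 has to break. What changes in this step is this: a carbon-nitrogen bond forms and a carbon-carbon bond breaks; the class of this step holds steps that start from one molecule, taken from two public data sets and computed anew, that share one pattern of such changes with it. The class takes in which changing bonds share an atom and leaves out all else in a structure; in size the members go up to 10 non-hydrogen atoms.

The reactant is an acyl cyanide. A methyl group stands on a carbon-carbon triple bond, and the other alkyne carbon is joined to C4, the carbonyl carbon. C4 has three neighbours in the reactant: the doubly bonded oxygen, that alkyne carbon and C5. C5 is the carbon of the cyano group, with C4 on one side and a triple bond to N6 on the other. N6 has no further neighbour, and neither C5 nor N6 carries a formal charge. The two bonds that form and break share C4, and at the saddle point C4, C5 and N6 make up a ring of three atoms. The product is an acyl isocyanide. New in it is the bond C4-N6: C4 now bears N6 in the place of C5, N6 bears a formal positive charge, and C5, at the end of the chain, bears a formal negative charge and has N6 as its one neighbour.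

B3LYP-D3(BJ)/def2-SVP, gas phase, for energies, geometries and harmonic frequencies alike; in this class one molecule passes through the saddle point, and both barriers count from the minimum at the reactant end of the path. A barrier with zero-point energy is the electronic barrier plus the change in the energy that vibrations retain at absolute zero. A correction of -1.6 kcal/mol leads from this step's barrier of 47.0 kcal/mol in electronic energy to 45.4 kcal/mol with zero-point energy. 250 steps counted for the class: a median correction of -2.1 kcal/mol, four in five between -3.1 kcal/mol and -1.7 kcal/mol; this step's correction lies over that range. To estimate a further step of this class, take 2.1 kcal/mol off its electronic barrier and expect to be within 1.0 kcal/mol, as for at least four in five counted steps. 47.0 kcal/mol less 2.1 kcal/mol leaves 44.9 kcal/mol; computed: 45.4 kcal/mol; the gap, 0.5 kcal/mol, lies inside the margin; the margin is the longer of that range's two sides from the median, so a step beyond the end nearer the median can still lie inside it.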